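`C[C@H]1[C@H](S(C)(=O)=O)[C@@H:6]2[CH:5]=[CH:9][C@H:3]1[N:7]=[N:8]2`

Two bonds have to break in this step, C3-N7 and N8-C6, and no new bond joins atoms that were apart: `C[C@H]1[C@H](S(C)(=O)=O)[C@@H:6]2[CH:5]=[CH:9][C@H:3]1[N:7]=[N:8]2>>C[C@H]1[C@H](S(C)(=O)=O)[CH:6]=[CH:5][CH:9]=[CH:3]1.[N:7]#[N:8]`.

The step drawn here, read from left to right, is a retro-Diels-Alder loss of dinitrogen from the bicyclic adduct of an azine and an alkene.

Take the left side of the arrow. A ring of six carbon atoms carries a methyl group on one carbon and a methanesulfonyl group on the next. C3 and C6 stand opposite each other in that ring, and a bridge of two nitrogen atoms links them: N7 is bonded to C3, N8 to C6. The ring's one double bond is C5-C9, with C5 bonded to C6 and C9 bonded to C3.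

Now the right side. The bridge has left as a free molecule of dinitrogen, and N7-N8 rises to a triple bond. C5-C9 drops to a single bond. C3-C9 rises to a double bond, and so does C6-C5. The ring keeps its methyl and methanesulfonyl groups and now holds two double bonds.

Three questions stay open. How high is the saddle point between these two sides? From which minimum is that height counted? And what becomes of the number when the structures stay and the level of theory changes?

For all that follows, barriers are counted from the reactant at its lowest located minimum; unless something else is named they are given in electronic energy, in the gas phase, at ωB97M-V/def2-TZVP//B3LYP-D3(BJ)/def2-SVP. For this step the calculation finds a 9.4 kcal/mol barrier at ωB97M-V/def2-TZVP//B3LYP-D3(BJ)/def2-SVP in the gas phase, in electronic energy, above the reactant at its lowest located minimum.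

The second question concerns the starting point. The reactant here is one molecule, so there are no separated partners to count from. The minimum at the reactant end of the path is a starting point of its own. Counted from there, the step shows a 9.6 kcal/mol barrier at ωB97M-V/def2-TZVP//B3LYP-D3(BJ)/def2-SVP in the gas phase, in electronic energy, above the minimum at the reactant end of the path.

The third question keeps the geometries and changes the method applied to them. One set of structures, the saddle point and the minima on both sides as optimised at B3LYP-D3(BJ)/def2-SVP, gives a barrier in electronic energy above the reactant at its lowest located minimum in the gas phase of 6.0 kcal/mol at B3LYP-D3(BJ)/def2-SVP, 5.5 kcal/mol at B3LYP/6-31G(d), 9.1 kcal/mol at M06-2X/6-31G(d), 9.5 kcal/mol at PBE0-D3(BJ)/def2-SVP and 9.4 kcal/mol at ωB97M-V/def2-TZVP.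

Each of these levels can now be set beside the level that produced the geometries. For the first pair, going from B3LYP-D3(BJ)/def2-SVP to B3LYP/6-31G(d)//B3LYP-D3(BJ)/def2-SVP, in electronic energy in the gas phase, moves the barrier, counted from the reactant at its lowest located minimum, by 0.5 kcal/mol, which counts as about the same. For the next pair, going from B3LYP-D3(BJ)/def2-SVP to M06-2X/6-31G(d)//B3LYP-D3(BJ)/def2-SVP, in electronic energy in the gas phase, raises the barrier, counted from the reactant at its lowest located minimum, by 3.1 kcal/mol. For the last pair, going from B3LYP-D3(BJ)/def2-SVP to PBE0-D3(BJ)/def2-SVP//B3LYP-D3(BJ)/def2-SVP, in electronic energy in the gas phase, raises the barrier, counted from the reactant at its lowest located minimum, by 3.5 kcal/mol.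

What remains is where the step leads, to the ring with two double bonds and the free dinitrogen.

The step has a -36.8 kcal/mol reaction energy at B3LYP-D3(BJ)/def2-SVP in the gas phase, in electronic energy, between the minima at the two ends of the path.

The calculation also finds a -38.0 kcal/mol reaction energy at ωB97M-V/def2-TZVP//B3LYP-D3(BJ)/def2-SVP in the gas phase, in electronic energy, between the minima at the two ends of the path.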